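`C[C:9]([C+](Cl)[CH:6]=[CH2:1])=[CH2:5]`

The question is how high the barrier of one step is, when a single saddle point can be quoted as several correct numbers. In the reactant the formally cationic carbon carries a chlorine atom and has two carbon neighbours, C6 and C9. C6 is double-bonded to the methylene end C1, and C9, which carries a methyl group, is double-bonded to the methylene end C5. The step as drawn is `C[C:9]([C+](Cl)[CH:6]=[CH2:1])=[CH2:5]>>C[C:9]1=C(Cl)[CH+:6][CH2:1][CH2:5]1`. As drawn, from left to right, this step is a 4 pi electrocyclic ring closure of a pentadienyl cation. The new bond is C1-C5, C1-C6 drops to a single bond, C9-C5 drops to a single bond and the bond between C9 and the chlorine-bearing carbon rises to a double bond. The product is a five-membered ring with the chlorine on one of its carbons, and its formal charge stands on C6.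

Three things are open. How high does the saddle point stand above the reactant? How does that figure move from one kind of energy to the next? And how does it move from one level of theory to another?

What follows is electronic energy at ωB97M-V/def2-TZVP on geometries from B3LYP-D3(BJ)/def2-SVP in the gas phase wherever nothing else is named, with each barrier counted from the reactant at its lowest located minimum. For this step the calculation finds a barrier in electronic energy above the reactant at its lowest located minimum at ωB97M-V/def2-TZVP//B3LYP-D3(BJ)/def2-SVP in the gas phase that comes to 6.7 kcal/mol. Everything below is set beside that figure.

Now the kinds of energy, beginning from the bare electronic energy just given. With the zero-point term included, the step has a barrier in electronic energy with zero-point energy above the reactant at its lowest located minimum at ωB97M-V/def2-TZVP//B3LYP-D3(BJ)/def2-SVP in the gas phase that comes to 5.9 kcal/mol. Going from electronic energy to electronic energy with zero-point energy at B3LYP-D3(BJ)/def2-SVP in the gas phase moves the barrier, counted from the reactant at its lowest located minimum, by 0.8 kcal/mol, which counts as about the same. Enthalpy comes next, with a barrier in enthalpy above the reactant at its lowest located minimum at ωB97M-V/def2-TZVP//B3LYP-D3(BJ)/def2-SVP in the gas phase that comes to 5.4 kcal/mol. Going from electronic energy to enthalpy at B3LYP-D3(BJ)/def2-SVP in the gas phase lowers the barrier, counted from the reactant at its lowest located minimum, by 1.3 kcal/mol.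

Free energy is the next kind. The free energy of activation is the difference in Gibbs free energy between the saddle point and the reactant at a stated temperature and standard state. The harmonic treatment gives a barrier in free energy (harmonic, 1 atm) above the reactant at its lowest located minimum at ωB97M-V/def2-TZVP//B3LYP-D3(BJ)/def2-SVP in the gas phase that comes to 6.7 kcal/mol. Treating the low modes after Grimme gives a barrier in free energy (low modes after Grimme, 1 atm) above the reactant at its lowest located minimum at ωB97M-V/def2-TZVP//B3LYP-D3(BJ)/def2-SVP in the gas phase that comes to 6.4 kcal/mol. The standard state comes last, and the harmonic treatment on the other standard state gives a barrier in free energy (harmonic, 1 M) above the reactant at its lowest located minimum at ωB97M-V/def2-TZVP//B3LYP-D3(BJ)/def2-SVP in the gas phase that comes to 6.7 kcal/mol. Its partner with the low modes after Grimme is a barrier in free energy (low modes after Grimme, 1 M) above the reactant at its lowest located minimum at ωB97M-V/def2-TZVP//B3LYP-D3(BJ)/def2-SVP in the gas phase that comes to 6.4 kcal/mol.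

Now the level of theory, with the saddle point and the minima kept as they are. In the calculation, the barrier in electronic energy above the reactant at its lowest located minimum in the gas phase, always with the saddle point and the minima on both sides as optimised at B3LYP-D3(BJ)/def2-SVP, comes to 9.0 kcal/mol at B3LYP-D3(BJ)/def2-SVP, 8.1 kcal/mol at B3LYP-D3(BJ)/def2-TZVP, 5.7 kcal/mol at PBE0-D3(BJ)/def2-TZVP, 8.4 kcal/mol at ωB97X-D/def2-SVP and 6.7 kcal/mol at ωB97M-V/def2-TZVP. One at a time, set against B3LYP-D3(BJ)/def2-SVP, B3LYP-D3(BJ)/def2-TZVP//B3LYP-D3(BJ)/def2-SVP moves the barrier, counted from the reactant at its lowest located minimum, by 0.9 kcal/mol, which counts as about the same, both in electronic energy in the gas phase. Next, set against B3LYP-D3(BJ)/def2-SVP, PBE0-D3(BJ)/def2-TZVP//B3LYP-D3(BJ)/def2-SVP lowers the barrier, counted from the reactant at its lowest located minimum, by 3.3 kcal/mol, both in electronic energy in the gas phase. Then set against B3LYP-D3(BJ)/def2-SVP, ωB97X-D/def2-SVP//B3LYP-D3(BJ)/def2-SVP moves the barrier, counted from the reactant at its lowest located minimum, by 0.6 kcal/mol, which counts as about the same, both in electronic energy in the gas phase.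

Where does the step lead? The step has a reaction energy in electronic energy between the minima at the two ends of the path at B3LYP-D3(BJ)/def2-SVP in the gas phase that comes to -24.4 kcal/mol. The same step has a reaction energy in electronic energy between the minima at the two ends of the path at ωB97M-V/def2-TZVP//B3LYP-D3(BJ)/def2-SVP in the gas phase that comes to -27.9 kcal/mol.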